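In `C[C:2]([O:3][C@@H:7](c1cccc(C(F)(F)F)c1)[CH:4]=[CH2:9])=[CH2:6]>>C[C:2](=[O:3])[CH2:6][CH2:9]/[CH:4]=[CH:7]\c1cccc(C(F)(F)F)c1`, C2 carries a methyl group, O3 and a methylene end, C6. O3 links C2 to C7. C7 bears a hydrogen, a vinyl group made of C4 and C9, and an aryl ring with a trifluoromethyl group meta to the point of attachment.

As drawn, from left to right, this step is a Claisen-type [3,3]-sigmatropic rearrangement of an allyl vinyl or allyl aryl ether, sulfide or amine.

Which bonds change? C6-C9 forms and O3-C7 breaks. C2-O3 rises to a double bond, and C7-C4 rises to a double bond. C6-C2 drops to a single bond, and C4-C9 drops to a single bond. In the transition state the reacting atoms form a ring of six atoms, a chair.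

What should this cost? The forecaster reasoned that O3-C7 would be substantially stretched at the transition state. It reasoned that C7 would acquire partial positive and radical-like character, and that the aryl ring would stabilize this by conjugation. The meta trifluoromethyl group should counteract this slightly, and the forecaster judged that the aryl ring would still speed the step. The forecaster argued that the cis alkene would add some cost to the chair path. The forecaster concluded that the barrier would lie somewhat below that of the unsubstituted parent.

What should the step release? The forecaster expected energy to be released because a carbon-oxygen double bond would replace a carbon-carbon double bond. The new alkene should gain conjugation with the aryl ring, and the ketone should lie below the enol ether. The cis arrangement should give back a little.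

Now the calculation. Barriers are counted from the reactant at its lowest located minimum; unless something else is named they are given in electronic energy, in the gas phase, at ωB97M-V/def2-TZVP//B3LYP-D3(BJ)/def2-SVP. The saddle point comes with a barrier of 32.1 kcal/mol in electronic energy above the reactant at its lowest located minimum at ωB97M-V/def2-TZVP//B3LYP-D3(BJ)/def2-SVP in the gas phase. The blind forecast of 26.0 kcal/mol for the barrier in electronic energy above the reactant at its lowest located minimum at ωB97M-V/def2-TZVP//B3LYP-D3(BJ)/def2-SVP in the gas phase was 6.1 kcal/mol too low.

From where else can the count start? The path has a minimum of its own on the reactant side, and that zero gives the same saddle point a barrier of 24.0 kcal/mol in electronic energy above the minimum at the reactant end of the path at ωB97M-V/def2-TZVP//B3LYP-D3(BJ)/def2-SVP in the gas phase.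

What do other levels give on the same structures? With the saddle point and the minima on both sides kept as optimised at B3LYP-D3(BJ)/def2-SVP, the barrier in electronic energy above the reactant at its lowest located minimum in the gas phase comes to 25.3 kcal/mol at B3LYP-D3(BJ)/def2-SVP, 24.4 kcal/mol at B3LYP-D3(BJ)/def2-TZVP, 31.7 kcal/mol at M06-2X/6-31G(d), 27.7 kcal/mol at PBE0-D3(BJ)/def2-TZVP and 32.1 kcal/mol at ωB97M-V/def2-TZVP. Each entry can then be held against the level of the geometry. First, set against B3LYP-D3(BJ)/def2-SVP, B3LYP-D3(BJ)/def2-TZVP//B3LYP-D3(BJ)/def2-SVP moves the barrier, counted from the reactant at its lowest located minimum, by 0.9 kcal/mol, which counts as about the same, both in electronic energy in the gas phase. Next, set against B3LYP-D3(BJ)/def2-SVP, PBE0-D3(BJ)/def2-TZVP//B3LYP-D3(BJ)/def2-SVP raises the barrier, counted from the reactant at its lowest located minimum, by 2.4 kcal/mol, both in electronic energy in the gas phase. Then, set against B3LYP-D3(BJ)/def2-SVP, M06-2X/6-31G(d)//B3LYP-D3(BJ)/def2-SVP raises the barrier, counted from the reactant at its lowest located minimum, by 6.4 kcal/mol, both in electronic energy in the gas phase.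

Where does the step lead? The step ends with a reaction energy in electronic energy between the minima at the two ends of the path at ωB97M-V/def2-TZVP//B3LYP-D3(BJ)/def2-SVP in the gas phase that comes to -28.4 kcal/mol. The same path has a reaction energy in electronic energy between the minima at the two ends of the path at B3LYP-D3(BJ)/def2-SVP in the gas phase that comes to -28.3 kcal/mol. The step also carries a reaction energy in electronic energy between the separate, relaxed molecules of the two sides at ωB97M-V/def2-TZVP//B3LYP-D3(BJ)/def2-SVP in the gas phase that comes to -20.6 kcal/mol. The blind forecast of -21.0 kcal/mol for the reaction energy in electronic energy between the separate, relaxed molecules of the two sides at ωB97M-V/def2-TZVP//B3LYP-D3(BJ)/def2-SVP in the gas phase was 0.4 kcal/mol too low, which counts as a hit.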